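Two neighbouring carbons trade their oxygen groups. That is what the forecaster thought on seeing the structures, and I start there too.

I read the reactant, `C[O:2][CH2:8][C@@H:9](O)[O:1]O`. The methylene carbon C8 carries the methoxy oxygen O2. C9 next to it carries a hydroxyl group and the hydroperoxy oxygen O1. In the product, `C[O:2][C@@H:9](O)[CH2:8][O:1]O`, the two oxygens have changed places. C9-O1 breaks and C8-O2 breaks. C9-O2 forms and C8-O1 forms. The reacting atoms make a ring of four atoms at the transition state.

Now the forecast. The forecaster reasoned that all four carbon-oxygen contacts would be partial in a single event. It reasoned that such a four-centre exchange should be among the most demanding thermal steps. The forecaster thought the hydroxyl group on C9 could steady positive character there as the bond to O1 stretches. It thought the hydroperoxy oxygen should leave more readily than a plain alkoxide. Even so, the barrier was expected to stay very high. The forecaster judged that the product side should lie lower in energy, and it expected the even, four-centre character of the exchange to keep the transition state central. For the two breaking bonds it expected a marked stretch. The bond at C9 should be the longer of the two, the forecaster reasoned, since that carbon would carry more positive character.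

I turn to the optimised geometry. I take the bond at C9 as my starting point. The path starts with C9-O1 measuring 1.43 Å at the reactant end of the path, and the saddle point has C9-O1 measuring 2.12 Å at the transition state. The forecast of 2.02 Å for C9-O1 is 0.10 Å shorter than the calculated value and counts as a hit.

Next the bond at the methylene carbon. Here the starting structure shows C8-O2 measuring 1.41 Å at the reactant end of the path, and at the top I find C8-O2 measuring 1.84 Å at the transition state. On this length, the forecast of 1.95 Å for C8-O2 is 0.11 Å longer than the calculated value and counts as a hit.

The two new contacts complete the ring. The saddle point holds C9-O2 measuring 2.02 Å and C8-O1 measuring 1.92 Å. The structure has a single imaginary frequency of 771i cm-1.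

How far has each bond come? I need a definition for that: by bond order is meant the Wiberg bond order in the IAO basis, by charge the IAO charge, at B3LYP-D3(BJ)/def2-SVP. For the breaking pair, C9-O1 has made 78% of its change in bond order at the transition state, and C8-O2 has made 55% of its change in bond order. For the forming pair, C9-O2 has made 28% of its change in bond order, and C8-O1 has made 38% of its change in bond order. On average the four forming and breaking bonds stand at 50% of their change in bond order. As to where the saddle point lies on the path, the blind forecast that the transition state would be central holds: the saddle point is central.

Only the energy is left. A convention comes with it: unless something else is named, an energy here is an electronic energy at ωB97M-V/def2-TZVP on geometries from B3LYP-D3(BJ)/def2-SVP in the gas phase, and a barrier is counted from the minimum at the reactant end of the path. The step ends with a -4.4 kcal/mol reaction energy in electronic energy between the minima at the two ends of the path at ωB97M-V/def2-TZVP//B3LYP-D3(BJ)/def2-SVP in the gas phase. The climb comes out as a barrier of 78.8 kcal/mol in electronic energy above the minimum at the reactant end of the path at ωB97M-V/def2-TZVP//B3LYP-D3(BJ)/def2-SVP in the gas phase. The blind forecast of 58.0 kcal/mol for the barrier in electronic energy above the minimum at the reactant end of the path at ωB97M-V/def2-TZVP//B3LYP-D3(BJ)/def2-SVP in the gas phase lies 20.8 kcal/mol under the calculated value.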